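`Cl[C:6]([CH:4]=[C:7]=[O:8])=[O:5].FC(F)(F)[C:2]#[CH:3]`

Notes to self, read the drawing before anything else. In the oxoketene, C6 carries the chlorine and the carbonyl oxygen O5. C4, with its one hydrogen, links C6 to the ketene carbon C7, and C7 carries O8. In the alkyne, C2 carries the trifluoromethyl group and C3 is the end carbon with its hydrogen.

The reaction as drawn: `Cl[C:6]([CH:4]=[C:7]=[O:8])=[O:5].FC(F)(F)[C:2]#[CH:3]>>FC(F)(F)[c:2]1[o:5][c:6](Cl)[cH:4][c:7](=[O:8])[cH:3]1`.

The step drawn here, read from left to right, is a [4+2] cycloaddition of an alpha-oxoketene with an alkyne to a 4H-pyran-4-one.

Two bonds form, O5-C2 and C7-C3. The drawn product has a six-membered ring.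

Before any numbers, what would the structures suggest? The forecaster reasoned that the chlorine on C6 would leave the oxoketene electron-poor and that the trifluoromethyl group would leave the alkyne electron-poor as well. It reasoned that this mediocre frontier-orbital match should push the barrier up. A stiff alkyne should add to that. Relief of the cumulated ketene should work the other way and keep the transition state accessible.

The forecaster expected the step to release energy. It reasoned that two pi bonds would be traded for two new bonds and that the cumulene would disappear. It also expected cyclic conjugation in the product ring to help.

Now, what does "the barrier" mean? One saddle point can be quoted in several ways. Convention for these notes: energies are given in electronic energy at ωB97M-V/def2-TZVP//B3LYP-D3(BJ)/def2-SVP in the gas phase, unless something else is named, and a barrier is counted from the separated molecules. On that footing the step has a barrier in electronic energy above the separated molecules at ωB97M-V/def2-TZVP//B3LYP-D3(BJ)/def2-SVP in the gas phase that comes to 26.4 kcal/mol. As for the height of the climb, the blind forecast of 27.0 kcal/mol for the barrier in electronic energy above the separated molecules at ωB97M-V/def2-TZVP//B3LYP-D3(BJ)/def2-SVP in the gas phase was 0.6 kcal/mol too high, which counts as a hit.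

Next, the kind of energy. With the zero-point term included, the step has a barrier in electronic energy with zero-point energy above the separated molecules at ωB97M-V/def2-TZVP//B3LYP-D3(BJ)/def2-SVP in the gas phase that comes to 27.1 kcal/mol. Enthalpy comes next, with a barrier in enthalpy above the separated molecules at ωB97M-V/def2-TZVP//B3LYP-D3(BJ)/def2-SVP in the gas phase that comes to 26.7 kcal/mol.

The free energy of activation is the difference in free energy between the saddle point and the starting state, the quantity that enters a rate expression.

The calculation places the harmonic case at a barrier in free energy (harmonic, 1 atm) above the separated molecules at ωB97M-V/def2-TZVP//B3LYP-D3(BJ)/def2-SVP in the gas phase that comes to 39.0 kcal/mol. The low-mode treatment brings a barrier in free energy (low modes after Grimme, 1 atm) above the separated molecules at ωB97M-V/def2-TZVP//B3LYP-D3(BJ)/def2-SVP in the gas phase that comes to 40.0 kcal/mol. Then the standard state: the harmonic case gives a barrier in free energy (harmonic, 1 M) above the separated molecules at ωB97M-V/def2-TZVP//B3LYP-D3(BJ)/def2-SVP in the gas phase that comes to 37.1 kcal/mol. The low-mode case gives a barrier in free energy (low modes after Grimme, 1 M) above the separated molecules at ωB97M-V/def2-TZVP//B3LYP-D3(BJ)/def2-SVP in the gas phase that comes to 38.1 kcal/mol.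

Where does the count start? The two partners also form a complex at the reactant end of the path. From that minimum the step has a barrier in electronic energy above the complex of the two partners at ωB97M-V/def2-TZVP//B3LYP-D3(BJ)/def2-SVP in the gas phase that comes to 28.7 kcal/mol. The same zero yields a barrier in free energy (harmonic, 1 atm) above the complex of the two partners at ωB97M-V/def2-TZVP//B3LYP-D3(BJ)/def2-SVP in the gas phase that comes to 32.4 kcal/mol. Counted from the complex of the two partners the barrier in electronic energy at B3LYP-D3(BJ)/def2-SVP in the gas phase is 3.3 kcal/mol higher than counted from the separated molecules. Keep basis-set superposition in mind: with a double-zeta basis, partners that sit close use each other's basis functions, so the complex and the saddle point both come out a few kcal/mol too low relative to the separated molecules.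

Now where the step leads. The path ends with a -46.2 kcal/mol reaction energy in electronic energy between the minima at the two ends of the path at ωB97M-V/def2-TZVP//B3LYP-D3(BJ)/def2-SVP in the gas phase. The same two minima show a -49.2 kcal/mol reaction energy in electronic energy between the minima at the two ends of the path at B3LYP-D3(BJ)/def2-SVP in the gas phase. The two sides have a -48.4 kcal/mol reaction energy in electronic energy between the separate, relaxed molecules of the two sides at ωB97M-V/def2-TZVP//B3LYP-D3(BJ)/def2-SVP in the gas phase. The blind forecast of -58.0 kcal/mol for the reaction energy in electronic energy between the separate, relaxed molecules of the two sides at ωB97M-V/def2-TZVP//B3LYP-D3(BJ)/def2-SVP in the gas phase was 9.6 kcal/mol too low.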